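`C=C/[CH:3]=[N+:1](\C)[CH2-:6].C/[CH:8]=[CH:4]\OC(F)(F)F`

The bonds to be made are C3-C4 and C6-C8, in the reaction `C=C/[CH:3]=[N+:1](\C)[CH2-:6].C/[CH:8]=[CH:4]\OC(F)(F)F>>C=C[C@@H:3]1[N:1](C)[CH2:6][C@H:8](C)[C@@H:4]1OC(F)(F)F`. As drawn, from left to right, this step is a 1,3-dipolar cycloaddition of an azomethine ylide to an alkene. Nothing has to be broken outright: no atom leaves either partner, and C3-N1 drops to a single bond, as C4-C8 drops to a single bond. In the partner that holds N1, this nitrogen carries a methyl group and a formal positive charge, C6 is a methylene end with a formal negative charge, and C3 bears a vinyl group and is joined to N1 by a double bond. The other partner is an alkene, in which C8 bears a methyl group and C4 bears the oxygen of a trifluoromethoxy group. C3-C4 joins one end of the nitrogen partner to the alkene and C6-C8 joins its other end, so a ring closes. N1, C3, C4, C8 and C6 make up that ring, which has five atoms as drawn. N1 ends up as a neutral amine nitrogen with C3, C6 and its methyl carbon as neighbours, and the drawn product bears no formal charges. The vinyl group stays on C3, the trifluoromethoxy group on C4 and the methyl group on C8, and the drawn product has stereo marks at C3, C4 and C8. The shape of the transition state is endo, with the methyl group on C8 as the reference group, and the reacting atoms form a ring of five atoms there.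

For the energies of this path, the level is B3LYP-D3(BJ)/def2-SVP in the gas phase, the energies are given in electronic energy and a barrier is counted from the complex of the two partners, unless something else is named. By bond order is meant the Wiberg bond order in the IAO basis. The path runs in one stage. Where on the path does the transition state lie? The transition state is reached at 37% of the stretch of the path in which the bonds change. In the calculation, the carbons to look at there are C3, C4, C6 and C8: the point at 37% of the stretch of the path in which the bonds change has an electronic energy at B3LYP-D3(BJ)/def2-SVP in the gas phase of 6.4 kcal/mol above the complex of the two partners, with 2.44 Å for C3-C4 (bond order 0.24), 2.34 Å for C6-C8 (0.30). The calculation puts this saddle point at a barrier of 6.4 kcal/mol at B3LYP-D3(BJ)/def2-SVP in the gas phase, in electronic energy, above the complex of the two partners. Beside it stands a barrier of 6.8 kcal/mol at ωB97M-V/def2-TZVP//B3LYP-D3(BJ)/def2-SVP in the gas phase, in electronic energy, above the complex of the two partners. How far have C3-C4 and C6-C8 come at this saddle point? At the transition state the two forming bonds stand, on average, at 27% of their change in bond order; under 40% counts as early and over 60% as late, so it is early; the per cent of the stretch measures something else, the place on the way. Where do C3-C4 and C6-C8 stand on the descent from it? The point at 74% of the stretch of the path in which the bonds change has an electronic energy at B3LYP-D3(BJ)/def2-SVP in the gas phase of 15.8 kcal/mol below the complex of the two partners, with 2.01 Å for C3-C4 (bond order 0.70), 1.83 Å for C6-C8 (0.83). The path goes on beyond the point at 74% of that stretch: the energy there is still 35.1 kcal/mol above the minimum at the product end of the path. The step has a -50.9 kcal/mol reaction energy at B3LYP-D3(BJ)/def2-SVP in the gas phase, in electronic energy, between the minima at the two ends of the path. For steps of this kind the more reliable ωB97M-V/def2-TZVP puts the reaction energy about 9 kcal/mol lower than B3LYP-D3(BJ)/def2-SVP does, which would make it about -60 kcal/mol for this step.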